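I have one reaction in front of me: `CO[C:6]1=[CH:7][C@H:8](C)[N:1]=[N:2][CH2:3]1>>CO[C:6](/[CH:7]=[CH:8]/C)=[CH2:3].[N:1]#[N:2]`.

The forecaster thought that dinitrogen should be an extremely stable fragment to lose. It reasoned that the carbon skeleton should end up as a conjugated diene with a methoxy group on C6. The forecaster concluded that the driving force should be large.

As drawn, from left to right, this step is a retro-Diels-Alder loss of dinitrogen from a 3,6-dihydropyridazine to a diene.

I pause here and read the structures myself. The ring of the reactant has six atoms. Going round it I meet C6, C7, C8, N1, N2 and C3. C6 bears the methoxy group. C8 bears the methyl group. C3 is a methylene. C6 and C7 share the ring's carbon-carbon double bond, and N1 and N2 share the nitrogen-nitrogen double bond. Two bonds must break: C8-N1 and C3-N2. C8-C7 rises to a double bond. C6-C3 rises to a double bond. C7-C6 drops to a single bond. N2-N1 rises to a triple bond. The right side of the arrow holds the open chain `[CH2:3]=[C:6](/[CH:7]=[CH:8]/C)OC` and dinitrogen, `N#N`. The methoxy group stays on C6 and the methyl group stays on C8.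

Back to the forecaster's line of thought. The forecaster reasoned that so large a driving force should keep the barrier down. It judged that the barrier should sit below that of a saturated ring with the same azo unit. The forecaster argued that the two breaking bonds should differ. It reasoned that C8 should tolerate a loosening bond to nitrogen better, because the methyl group makes it a secondary carbon. It pictured the new double bond between C7 and C8 as prepared by the ring double bond next door. The forecaster reasoned that the methoxy group on C6 should help the new double bond to C3 through one more atom. It concluded that C8-N1 should be stretched further than C3-N2 at the transition state. The forecaster expected both bonds to be clearly stretched and the other bonds to be only partway to their final orders. It judged that the transition state should be central.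

I turn to the calculation and take one question at a time. Energy comes first. I need a convention now: unless something else is named, an energy here is an electronic energy at ωB97M-V/def2-TZVP on geometries from B3LYP-D3(BJ)/def2-SVP in the gas phase, and a barrier is counted from the reactant at its lowest located minimum. For the two sides of the arrow I note a reaction energy in electronic energy between the separate, relaxed molecules of the two sides at ωB97M-V/def2-TZVP//B3LYP-D3(BJ)/def2-SVP in the gas phase that comes to -37.4 kcal/mol. The height of the step is what I want next. The calculation gives a barrier in electronic energy above the reactant at its lowest located minimum at ωB97M-V/def2-TZVP//B3LYP-D3(BJ)/def2-SVP in the gas phase that comes to 16.0 kcal/mol. The blind forecast of 28.0 kcal/mol for the barrier in electronic energy above the reactant at its lowest located minimum at ωB97M-V/def2-TZVP//B3LYP-D3(BJ)/def2-SVP in the gas phase came out 12.0 kcal/mol too high.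

Now the bonds that break, one at a time. I take the methyl end. Here I find C8-N1 measuring 1.51 Å at the reactant end of the path, then C8-N1 measuring 1.79 Å at the transition state. The forecast of 2.18 Å for C8-N1 came out 0.39 Å too long.

I move across the ring to the methylene carbon. There I read C3-N2 measuring 1.51 Å at the reactant end of the path, then C3-N2 measuring 1.83 Å at the transition state. The forecast of 2.02 Å for C3-N2 came out 0.19 Å too long.

I set the two lengths side by side. C8-N1 at the transition state, 1.79 Å, is shorter than C3-N2, 1.83 Å.

Lengths are settled, and bonding is the next matter. For that I fix one more convention: the bond orders are of Wiberg's kind, in the IAO basis and the charges are IAO charges, at B3LYP-D3(BJ)/def2-SVP. The two carbon-nitrogen bonds come up next: the bond order of C8-N1 at the transition state, 0.61, and that of C3-N2, 0.61, are about the same. Then the nitrogen pair, where the calculation has an N2-N1 bond order of 2.32 at the transition state. Among the ring carbons I find a C8-C7 bond order of 1.25, a C6-C3 bond order of 1.22 and a C7-C6 bond order of 1.51.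

I also want the charges at the two carbon ends. At the methyl end, -0.03 e on C8 at the reactant end of the path stands beside -0.04 e on C8 at the transition state. At the methylene end, -0.21 e on C3 at the reactant end of the path stands beside -0.27 e on C3 at the transition state.

How far has each breaking bond come? C8-N1 has covered 35% of the way to its product bond order, and C3-N2 has covered 36% of the way to its product bond order. At the transition state, C3-N2 and C8-N1 are about equally far along. Along the path C3-N2 and C8-N1 change together, and the calculation scores a synchronicity of 0.98 at the transition state. The path has a single stage.

One question remains: where on the path does the saddle point lie? The two breaking bonds have made 36% of their change in bond order on average at the transition state. The blind forecast that the transition state would be central does not hold: the transition state is early.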